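I read the drawing first: `O=[N+]([O-])c1cccc([N+:11]#[C-:6])c1.Cl[c:1]1[n:7][n:9][c:3](Cl)[n:4][n:8]1>>O=[N+]([O-])c1cccc([N:11]=[C:6]2[C@:1]3(Cl)[N:7]=[N:9][C@@:3]2(Cl)[N:4]=[N:8]3)c1`. C1 and C3 each carry a chlorine. C1 is bonded to N7 and N8, and C3 is bonded to N9 and N4, so the ring is six-membered, with four nitrogens and two carbons. On the other side, C6 is the terminal carbon of the isocyanide, and its only neighbour is N11. N11 sits on a benzene ring, and a nitro group stands meta to it on that ring.

Now the product. C6 is bonded to both C1 and C3, so one carbon bridges the old ring. C6-C1 forms, and C6-C3 forms in the same step. Both chlorines stay where they were. C6 ends up double bonded to N11. Inside the old ring, N9-N7 rises to a double bond. N8-N4 rises to a double bond as well. C1-N7 drops to a single bond, and C3-N9 drops to a single bond, as do C1-N8 and C3-N4.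

The step drawn here, read from left to right, is a [4+1] cycloaddition of an isocyanide to a 1,2,4,5-tetrazine.

I have the structures, and now I have questions. How high is the barrier? What is the reaction energy? What do other levels give for these same two quantities? The saddle point and the minima on both sides were optimised at B3LYP-D3(BJ)/def2-SVP in gas phase. Every other level here is a single point on those structures.

I start at the geometry's own level. Energies are given in electronic energy at B3LYP-D3(BJ)/def2-SVP in the gas phase and a barrier is counted from the separated molecules, unless something else is named. The calculation gives this step a barrier of 11.0 kcal/mol at B3LYP-D3(BJ)/def2-SVP in the gas phase, in electronic energy, above the separated molecules. For the overall change it finds a -5.8 kcal/mol reaction energy at B3LYP-D3(BJ)/def2-SVP in the gas phase, in electronic energy, between the separate, relaxed molecules of the two sides.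

I move on to the next level and keep the structures. There the step has a barrier of 14.0 kcal/mol at ωB97X-D/6-311+G(d,p)//B3LYP-D3(BJ)/def2-SVP in the gas phase, in electronic energy, above the separated molecules. The overall change comes to a -8.2 kcal/mol reaction energy at ωB97X-D/6-311+G(d,p)//B3LYP-D3(BJ)/def2-SVP in the gas phase, in electronic energy, between the separate, relaxed molecules of the two sides. I write down the shift against the geometry's own level: going from B3LYP-D3(BJ)/def2-SVP to ωB97X-D/6-311+G(d,p)//B3LYP-D3(BJ)/def2-SVP, in electronic energy in the gas phase, raises the barrier, counted from the separated molecules, by 3.0 kcal/mol.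

One level remains, and its name differs from the last one in the basis set alone. On the same structures the step has a barrier of 17.1 kcal/mol at ωB97X-D/def2-TZVP//B3LYP-D3(BJ)/def2-SVP in the gas phase, in electronic energy, above the separated molecules. The overall change is a -4.5 kcal/mol reaction energy at ωB97X-D/def2-TZVP//B3LYP-D3(BJ)/def2-SVP in the gas phase, in electronic energy, between the separate, relaxed molecules of the two sides. I close with the shift for this level: going from B3LYP-D3(BJ)/def2-SVP to ωB97X-D/def2-TZVP//B3LYP-D3(BJ)/def2-SVP, in electronic energy in the gas phase, raises the barrier, counted from the separated molecules, by 6.1 kcal/mol.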